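Which bonds have to be made and broken in `COC(=O)[N:1]=[N+:5]=[N-:8].CO[C:6](C)=[CH2:9]>>COC(=O)[N:1]1[N:5]=[N:8][CH2:9][C@@:6]1(C)OC`? N1-C6 forms and N8-C9 forms. N1-N5 drops to a single bond and C6-C9 drops to a single bond, and each of these two atom pairs stays joined. The product holds a ring of five atoms, N1, N5, N8, C9 and C6, with the ester group on N1 and the methyl and methoxy groups on C6. The step drawn here, read from left to right, is a 1,3-dipolar cycloaddition of an azide to an alkene.

Where do the structures of the path come from? The saddle point and the minima on both sides were optimised at B3LYP-D3(BJ)/def2-SVP, and at the saddle point the reacting atoms form a ring of five atoms. Every other level named below is a single point on those geometries.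

How high does the saddle point stand? Here the level is B3LYP-D3(BJ)/def2-SVP in the gas phase, energies are told in electronic energy and a barrier is measured from the separated molecules, save where something else is named. For the geometry's own level, the calculation finds a barrier that comes to 10.6 kcal/mol in electronic energy above the separated molecules at B3LYP-D3(BJ)/def2-SVP in the gas phase.

What does each other level give for this saddle point? Two other levels carry the basis set of the geometry's own level. One of them yields a barrier that comes to 17.6 kcal/mol in electronic energy above the separated molecules at B3LYP/def2-SVP//B3LYP-D3(BJ)/def2-SVP in the gas phase. The other yields a barrier that comes to 11.3 kcal/mol in electronic energy above the separated molecules at PBE0-D3(BJ)/def2-SVP//B3LYP-D3(BJ)/def2-SVP in the gas phase.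

Three levels remain, each with a basis set of its own. The one that comes next returns a barrier that comes to 14.8 kcal/mol in electronic energy above the separated molecules at M06-2X/6-31G(d)//B3LYP-D3(BJ)/def2-SVP in the gas phase. Another returns a barrier that comes to 17.1 kcal/mol in electronic energy above the separated molecules at ωB97X-D/6-311+G(d,p)//B3LYP-D3(BJ)/def2-SVP in the gas phase. The third returns a barrier that comes to 19.0 kcal/mol in electronic energy above the separated molecules at ωB97M-V/def2-TZVP//B3LYP-D3(BJ)/def2-SVP in the gas phase.

What separates the product from the reactants? The geometry's own level has a reaction energy of -26.8 kcal/mol in electronic energy between the separate, relaxed molecules of the two sides at B3LYP-D3(BJ)/def2-SVP in the gas phase. The two levels on its basis set have, in turn, a reaction energy of -18.9 kcal/mol in electronic energy between the separate, relaxed molecules of the two sides at B3LYP/def2-SVP//B3LYP-D3(BJ)/def2-SVP in the gas phase, and a reaction energy of -34.0 kcal/mol in electronic energy between the separate, relaxed molecules of the two sides at PBE0-D3(BJ)/def2-SVP//B3LYP-D3(BJ)/def2-SVP in the gas phase. The remaining three begin with a reaction energy of -34.8 kcal/mol in electronic energy between the separate, relaxed molecules of the two sides at M06-2X/6-31G(d)//B3LYP-D3(BJ)/def2-SVP in the gas phase. Next stands a reaction energy of -29.5 kcal/mol in electronic energy between the separate, relaxed molecules of the two sides at ωB97X-D/6-311+G(d,p)//B3LYP-D3(BJ)/def2-SVP in the gas phase. The series closes with a reaction energy of -29.2 kcal/mol in electronic energy between the separate, relaxed molecules of the two sides at ωB97M-V/def2-TZVP//B3LYP-D3(BJ)/def2-SVP in the gas phase.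

How big is the gap between each barrier and the one at the geometry's own level? Take the levels in the same order as before. From B3LYP-D3(BJ)/def2-SVP to B3LYP/def2-SVP//B3LYP-D3(BJ)/def2-SVP the barrier, counted from the separated molecules, rises by 7.0 kcal/mol; both barriers are in electronic energy in the gas phase. For the second level on that basis set, from B3LYP-D3(BJ)/def2-SVP to PBE0-D3(BJ)/def2-SVP//B3LYP-D3(BJ)/def2-SVP the barrier, counted from the separated molecules, moves by 0.7 kcal/mol: the two values count as about the same; both barriers are in electronic energy in the gas phase. Among the three with other basis sets, from B3LYP-D3(BJ)/def2-SVP to M06-2X/6-31G(d)//B3LYP-D3(BJ)/def2-SVP the barrier, counted from the separated molecules, rises by 4.2 kcal/mol; both barriers are in electronic energy in the gas phase. For the next of them, from B3LYP-D3(BJ)/def2-SVP to ωB97X-D/6-311+G(d,p)//B3LYP-D3(BJ)/def2-SVP the barrier, counted from the separated molecules, rises by 6.5 kcal/mol; both barriers are in electronic energy in the gas phase. And for the third, from B3LYP-D3(BJ)/def2-SVP to ωB97M-V/def2-TZVP//B3LYP-D3(BJ)/def2-SVP the barrier, counted from the separated molecules, rises by 8.4 kcal/mol; both barriers are in electronic energy in the gas phase.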